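`CC(=O)[N-:4]/[N+:7](C)=[N:3]/C.CC[C:8]#[CH:2]`

Question: which bonds does the step below make and lose, and what stands at its reacting atoms? An acetyl group sits on N4, a methyl group on N7 and another on N3, while C8 carries an ethyl group and C2 one hydrogen. The reaction as drawn is `CC(=O)[N-:4]/[N+:7](C)=[N:3]/C.CC[C:8]#[CH:2]>>CC[C:8]1=[CH:2][N:3](C)[N:7](C)[N:4]1C(C)=O`. The step drawn here, read from left to right, is a 1,3-dipolar cycloaddition of an azimine to an alkyne. On the left stand two molecules. The azimine `C/[N:3]=[N+:7](\C)[N-:4]C(C)=O` is a chain of three nitrogens, N4, N7 and N3, with a formal negative charge on N4, a formal positive charge on N7 and a double bond between N3 and N7. The alkyne `[CH:2]#[C:8]CC` has its triple bond C2-C8 at the end of its carbon chain. On the right stands one molecule, `CC[C:8]1=[CH:2][N:3](C)[N:7](C)[N:4]1C(C)=O`, a five-membered ring of three nitrogens and two carbons that carries no formal charges. Two bonds are new: N3-C2 joins the nitrogen bearing a methyl group to the alkyne carbon bearing hydrogen, and N4-C8 joins the nitrogen bearing the acetyl group to the carbon bearing the ethyl group. No pair of bonded atoms comes apart. N3-N7 drops to a single bond, and C2-C8 becomes the one double bond of the ring. The geometries come from B3LYP-D3(BJ)/def2-SVP and stay the same at both levels; reaction energies are differences between the separate, relaxed molecules of the two sides; the comparison is of electronic energies in the gas phase. The reaction energy of this step is -58.4 kcal/mol at B3LYP/def2-SVP, -66.8 kcal/mol at B3LYP-D3(BJ)/def2-SVP; the shift is -8.4 kcal/mol. Among the 413 steps counted for this class, the median shift is -8.1 kcal/mol and eight of ten fall between -9.8 kcal/mol and -6.8 kcal/mol; this step is among those counted and lies inside that span. For a further step of this class, take 8.1 kcal/mol off its reaction energy at B3LYP/def2-SVP to estimate the one at B3LYP-D3(BJ)/def2-SVP, with a margin of 1.7 kcal/mol, as far as that span reaches from the median; it is the shift's spread that the margin measures: how near either level comes to the true value is another matter. This step by the rule: -58.4 kcal/mol less 8.1 kcal/mol comes to -66.5 kcal/mol, where B3LYP-D3(BJ)/def2-SVP gives -66.8 kcal/mol, 0.3 kcal/mol away, inside the margin. With the geometries unchanged, a better level, ωB97M-V/def2-TZVP, gives this step a reaction energy of -64.8 kcal/mol.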